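`C=C1C[CH2:3]C1.N=[C:7]=[NH:5]`

Ring of four at the saddle point: C3, C7, N5 and H3 are the reacting atoms, and this is the reaction that brings them there: `C=C1C[CH2:3]C1.N=[C:7]=[NH:5]>>[H]/N=[C:7](/[NH2:5])[CH:3]1CC(=C)C1`. What changes in this step is this: a carbon-carbon bond forms, a hydrogen-nitrogen bond forms, a carbon-hydrogen bond breaks and a carbon-nitrogen double bond becomes a single bond; the class of this step holds steps that start from two molecules, taken from a public data set and computed anew, that share one pattern of such changes with it. Of a structure only the changing bonds, and which of them have an atom in common, decide on membership; 10 non-hydrogen atoms is the largest member's size.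

One molecule, `C=C1C[CH2:3]C1`, is methylenecyclobutane: a carbocycle of four carbons with an exocyclic methylene on one ring carbon. C3 is the ring carbon across from that one. It is a methylene, bonded to two further ring methylenes, and it bears H3 and a second hydrogen. The partner, `N=[C:7]=[NH:5]`, is the parent carbodiimide. Its central carbon, C7, has a double bond to N5 and another to the second nitrogen, and it bears no hydrogen. Each nitrogen bears one hydrogen. Neither molecule carries a formal charge as drawn. At C3, C3-C7 forms and C3-H3 breaks. At N5, N5-H3 forms and C7-N5 drops to a single bond. New in the product, `[H]/N=[C:7](/[NH2:5])[CH:3]1CC(=C)C1`, is the amidine group on the ring: C3 now bears C7 and one hydrogen, C7 bears C3, N5 and the imine nitrogen, and N5 bears two hydrogens.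

Both barriers count from the separated molecules, at B3LYP-D3(BJ)/def2-SVP in the gas phase, with geometries and harmonic frequencies of that level; in this class two molecules meet at the saddle point. Zero-point energy is what a molecule's vibrations keep at absolute zero; a barrier takes in its change from starting point to saddle point. This step's barrier goes from 69.6 kcal/mol in electronic energy to 67.3 kcal/mol with zero-point energy: by -2.3 kcal/mol. 75 steps counted for the class: a median correction of -1.8 kcal/mol, four in five between -2.5 kcal/mol and -0.5 kcal/mol; this step's correction lies inside that range. With 1.8 kcal/mol taken off, the electronic barrier met the barrier with zero-point energy within 1.3 kcal/mol in at least four of five counted steps; the same serves for a further step of the class. Here: 67.8 kcal/mol with the median correction, 67.3 kcal/mol by the calculation: 0.5 kcal/mol apart, inside the margin.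

How often such an estimate holds was counted on some computed cases of the class; for further cases it may hold less often.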